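`CC(C)[C:1]#[N+:2][O-:9].O=C[C:8](Cl)=[CH2:4]`

Two bonds have to be made, and none as drawn has to be cut. C1-C8 forms between the nitrile oxide carbon and the chlorine-bearing alkene carbon, and O9-C4 forms between the oxide oxygen and the methylene end. Around them, C1-N2 drops to a double bond and C8-C4 drops to a single bond. The whole step is `CC(C)[C:1]#[N+:2][O-:9].O=C[C:8](Cl)=[CH2:4]>>CC(C)[C:1]1=[N:2][O:9][CH2:4][C@:8]1(Cl)C=O`. The partners are `CC(C)[C:1]#[N+:2][O-:9]`, which carries an isopropyl group on C1, and `[CH2:4]=[C:8](Cl)C=O`, which carries chlorine and the aldehyde group on C8. In the product `CC(C)[C:1]1=[N:2][O:9][CH2:4][C@:8]1(Cl)C=O`, C8 holds four different neighbours. At the saddle point the reacting atoms form a ring of five atoms, with the aldehyde carbonyl group s-trans to the reacting C8-C4 double bond.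

What has to be known before any barrier is quoted? The convention comes before the energies: barriers are counted from the separated molecules; unless something else is named they are given in electronic energy, in the gas phase, at B3LYP-D3(BJ)/def2-SVP. The saddle point and the minima on both sides were optimised at B3LYP-D3(BJ)/def2-SVP, and every other level is a single point on those structures.

How firmly does the barrier of this step rest on the chosen level? What does each change of level do to it? The nearest level in name comes to hand at once: set against B3LYP-D3(BJ)/def2-SVP, B3LYP/def2-SVP//B3LYP-D3(BJ)/def2-SVP raises the barrier, counted from the separated molecules, by 9.0 kcal/mol, both in electronic energy in the gas phase. Next in line is a different level with its own basis set: set against B3LYP-D3(BJ)/def2-SVP, M06-2X/6-311+G(d,p)//B3LYP-D3(BJ)/def2-SVP raises the barrier, counted from the separated molecules, by 4.2 kcal/mol, both in electronic energy in the gas phase. For the remaining level, set against B3LYP-D3(BJ)/def2-SVP, PBE0-D3(BJ)/def2-TZVP//B3LYP-D3(BJ)/def2-SVP raises the barrier, counted from the separated molecules, by 2.1 kcal/mol, both in electronic energy in the gas phase.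

Shifts alone leave the heights unsaid. How high is the barrier itself at each level? At the geometry's own level the calculation finds a 4.4 kcal/mol barrier in electronic energy above the separated molecules at B3LYP-D3(BJ)/def2-SVP in the gas phase. The single point that comes next yields a 13.4 kcal/mol barrier in electronic energy above the separated molecules at B3LYP/def2-SVP//B3LYP-D3(BJ)/def2-SVP in the gas phase. Then there is an 8.6 kcal/mol barrier in electronic energy above the separated molecules at M06-2X/6-311+G(d,p)//B3LYP-D3(BJ)/def2-SVP in the gas phase. The list of barriers ends with a 6.5 kcal/mol barrier in electronic energy above the separated molecules at PBE0-D3(BJ)/def2-TZVP//B3LYP-D3(BJ)/def2-SVP in the gas phase.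

And what does the step release once the ring is closed? The optimised structures give a reaction energy of -40.0 kcal/mol in electronic energy between the separate, relaxed molecules of the two sides at B3LYP-D3(BJ)/def2-SVP in the gas phase. The companion single point has a reaction energy of -31.7 kcal/mol in electronic energy between the separate, relaxed molecules of the two sides at B3LYP/def2-SVP//B3LYP-D3(BJ)/def2-SVP in the gas phase. After it stands a reaction energy of -44.2 kcal/mol in electronic energy between the separate, relaxed molecules of the two sides at M06-2X/6-311+G(d,p)//B3LYP-D3(BJ)/def2-SVP in the gas phase. The remaining single point shows a reaction energy of -42.5 kcal/mol in electronic energy between the separate, relaxed molecules of the two sides at PBE0-D3(BJ)/def2-TZVP//B3LYP-D3(BJ)/def2-SVP in the gas phase.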